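Which bonds do you have to make and break in `COC(=O)O[C:5](=[CH2:1])[CH2:6][N:4]=[N+:2]=[N-:9]>>COC(=O)O[C:5]([CH2:1][N:9]=[N+:2]=[N-:4])=[CH2:6]`? Read them off the labels: N9-C1 forms and N4-C6 breaks.

The step drawn here, read from left to right, is a [3,3]-sigmatropic shift of an allylic azide (Winstein rearrangement). The molecules on the two sides of this step are the same, though atoms have changed places: the step is degenerate.

What are you looking at on the left? An allylic azide with a methyl carbonate group on its alkene: C5 carries the carbonate oxygen, a double bond to the methylene end C1 and a single bond to C6. C6 is a methylene carbon that holds the azide through N4, and the azide chain runs from N4 through N2 to N9, with the formal positive charge on N2 and the formal negative charge on N9. Each of C1 and C6 carries two hydrogens. What happens between the carbons? C5-C1 drops to a single bond, and C6-C5 rises to a double bond. And what do you see on the right? There C1 is the methylene carbon that holds the azide, through N9, C6 is the methylene end of the double bond, and the formal negative charge stands on N4.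

Nothing was optimised in a solvent model: the gas-phase geometries are kept, and the energy in such a model is computed on them as they are; each barrier stands above the reactant at its lowest located minimum; barriers are told in electronic energy, at B3LYP-D3(BJ)/def2-SVP. For this step the calculation gives a barrier of 28.0 kcal/mol in the gas phase and of 25.9 kcal/mol in a conductor-like polarizable continuum model of acetonitrile; that makes a shift of -2.1 kcal/mol. Among the steps counted for the class, 140 in all, eight of ten shifts lie from -2.6 kcal/mol to -0.7 kcal/mol, around a median of -1.7 kcal/mol; this step is one of the counted; it lies within that span. Where a further step of this class comes in, take 1.7 kcal/mol off its barrier in the gas phase to estimate the one in the conductor-like model of acetonitrile, plus or minus 1.0 kcal/mol (so far does the span reach from its median); the margin speaks of the shift alone and leaves open whether the continuum model is right; with 1.0 kcal/mol of margin on 1.7 kcal/mol, eight cases of ten share the sign of the shift, while its size runs from -2.6 kcal/mol to -0.7 kcal/mol. With this step's own numbers the rule reads 28.0 kcal/mol less 1.7 kcal/mol, or 26.3 kcal/mol, while the conductor-like model of acetonitrile gives 25.9 kcal/mol, a distance of 0.4 kcal/mol, inside the margin; without the 1.7 kcal/mol of the rule the gap is 2.1 kcal/mol.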